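One bond has to be made in `C[C:3](=[CH2:5])[CH-:9][N+:8](Cc1ccccc1)=[CH2:6]>>C[C:3]1=[CH:9][N:8](Cc2ccccc2)[CH2:6][CH2:5]1`: C6-C5, and none is drawn as breaking. C6 is the methylene carbon doubly bound to N8, C5 is the methylene carbon doubly bound to C3, and the two termini are linked through C3, C9 and N8. As drawn, N8-C6 drops to a single bond, C3-C5 drops to a single bond and C9-C3 rises to a double bond. The formal charges on N8 and C9 of the reactant are gone in the drawn product. That product carries a five-membered ring, with the benzyl group still on nitrogen. The step drawn here, read from left to right, is a 1,5-electrocyclisation of a C-vinyl azomethine ylide.

How high is the barrier of this step? And what becomes of that number for one and the same saddle point when the kind of energy, the level or the medium changes? Unless something else is named, an energy here is an electronic energy at ωB97M-V/def2-TZVP on geometries from B3LYP-D3(BJ)/def2-SVP in the gas phase, and a barrier is counted from the reactant at its lowest located minimum. In these terms the step has a barrier of 9.1 kcal/mol in electronic energy above the reactant at its lowest located minimum at ωB97M-V/def2-TZVP//B3LYP-D3(BJ)/def2-SVP in the gas phase.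

The kinds of energy come one at a time. Zero-point energy is the first entry, and the calculation arrives at a barrier of 8.9 kcal/mol in electronic energy with zero-point energy above the reactant at its lowest located minimum at ωB97M-V/def2-TZVP//B3LYP-D3(BJ)/def2-SVP in the gas phase. For comparison, going from electronic energy to electronic energy with zero-point energy at B3LYP-D3(BJ)/def2-SVP in the gas phase moves the barrier, counted from the reactant at its lowest located minimum, by 0.2 kcal/mol, which counts as about the same. The enthalpy of activation is the difference in enthalpy between the saddle point and the reactant, with zero-point and thermal energy included. Enthalpy places the step at a barrier of 8.4 kcal/mol in enthalpy above the reactant at its lowest located minimum at ωB97M-V/def2-TZVP//B3LYP-D3(BJ)/def2-SVP in the gas phase. Alongside it stands a second comparison: going from electronic energy to enthalpy at B3LYP-D3(BJ)/def2-SVP in the gas phase moves the barrier, counted from the reactant at its lowest located minimum, by 0.7 kcal/mol, which counts as about the same. The next entry is a barrier of 10.2 kcal/mol in free energy (harmonic, 1 atm) above the reactant at its lowest located minimum at ωB97M-V/def2-TZVP//B3LYP-D3(BJ)/def2-SVP in the gas phase. Its companion reads as follows in the same terms of energy: going from electronic energy to free energy (harmonic, 1 atm) at B3LYP-D3(BJ)/def2-SVP in the gas phase raises the barrier, counted from the reactant at its lowest located minimum, by 1.1 kcal/mol. The treatment of the low modes then enters, with a barrier of 9.7 kcal/mol in free energy (low modes after Grimme, 1 atm) above the reactant at its lowest located minimum at ωB97M-V/def2-TZVP//B3LYP-D3(BJ)/def2-SVP in the gas phase. The standard state comes last, first for harmonic modes, with a barrier of 10.2 kcal/mol in free energy (harmonic, 1 M) above the reactant at its lowest located minimum at ωB97M-V/def2-TZVP//B3LYP-D3(BJ)/def2-SVP in the gas phase. The remaining combination gives a barrier of 9.7 kcal/mol in free energy (low modes after Grimme, 1 M) above the reactant at its lowest located minimum at ωB97M-V/def2-TZVP//B3LYP-D3(BJ)/def2-SVP in the gas phase.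

What do other levels give on the same geometries? Keeping the structures of the saddle point and of the minima on both sides as B3LYP-D3(BJ)/def2-SVP gave them, the barrier in electronic energy above the reactant at its lowest located minimum in the gas phase is 9.9 kcal/mol at B3LYP-D3(BJ)/def2-SVP, 8.7 kcal/mol at B3LYP-D3(BJ)/6-31G(d), 9.7 kcal/mol at PBE0-D3(BJ)/def2-TZVP, 9.0 kcal/mol at ωB97X-D/def2-SVP and 9.1 kcal/mol at ωB97M-V/def2-TZVP. Set against the first of these values, going from B3LYP-D3(BJ)/def2-SVP to B3LYP-D3(BJ)/6-31G(d)//B3LYP-D3(BJ)/def2-SVP, in electronic energy in the gas phase, lowers the barrier, counted from the reactant at its lowest located minimum, by 1.2 kcal/mol. The same comparison continues: going from B3LYP-D3(BJ)/def2-SVP to PBE0-D3(BJ)/def2-TZVP//B3LYP-D3(BJ)/def2-SVP, in electronic energy in the gas phase, moves the barrier, counted from the reactant at its lowest located minimum, by 0.2 kcal/mol, which counts as about the same. For the remaining functional on the same basis set, going from B3LYP-D3(BJ)/def2-SVP to ωB97X-D/def2-SVP//B3LYP-D3(BJ)/def2-SVP, in electronic energy in the gas phase, moves the barrier, counted from the reactant at its lowest located minimum, by 0.9 kcal/mol, which counts as about the same.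

The medium is the last setting to vary. For the polar nitrile solvent, going from the gas phase to a conductor-like polarizable continuum model of acetonitrile at B3LYP-D3(BJ)/def2-SVP, in electronic energy, moves the barrier, counted from the reactant at its lowest located minimum, by 0.8 kcal/mol, which counts as about the same. With the second model of that solvent, going from the gas phase to the SMD (solvation model based on density) continuum model of acetonitrile at B3LYP-D3(BJ)/def2-SVP, in electronic energy, moves the barrier, counted from the reactant at its lowest located minimum, by 0.4 kcal/mol, which counts as about the same. The aromatic solvent is treated in the same two ways. In the calculation, going from the gas phase to a conductor-like polarizable continuum model of toluene at B3LYP-D3(BJ)/def2-SVP, in electronic energy, moves the barrier, counted from the reactant at its lowest located minimum, by 0.4 kcal/mol, which counts as about the same. Likewise, going from the gas phase to the SMD (solvation model based on density) continuum model of toluene at B3LYP-D3(BJ)/def2-SVP, in electronic energy, moves the barrier, counted from the reactant at its lowest located minimum, by 0.1 kcal/mol, which counts as about the same.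

Where does the step lead? The step has a -44.3 kcal/mol reaction energy in electronic energy between the minima at the two ends of the path at ωB97M-V/def2-TZVP//B3LYP-D3(BJ)/def2-SVP in the gas phase. The path shows a -38.5 kcal/mol reaction energy in electronic energy between the minima at the two ends of the path at B3LYP-D3(BJ)/def2-SVP in the gas phase.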